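The bonds to be made and broken can be read off the labelled reaction `CC(=O)O[CH:9]=[C:3](C)C.C[C:4](=[O:2])[O:8][OH:10]>>CC(=O)O[C@@H:9]1[C:3](C)(C)[O:10]1.C[C:4]([OH:2])=[O:8]`. Three bonds form: C9-O10, C3-O10 and H10-O2. Two break: O10-H10 and O10-O8. Three others change order: C9-C3 drops to a single bond, C4-O2 drops to a single bond, and O8-C4 rises to a double bond.

Now the two reactants atom by atom. In the alkene, C9 is bonded to one hydrogen and to the oxygen of an acetoxy group, and C3 bears two methyl groups. The other reactant is a peroxy acid: C4 carries a methyl group, a double bond to O2 and a single bond to O8, and O8 is joined to O10, which carries H10. O10 is the atom that changes partners, leaving O8 and H10 and ending up bonded to both C9 and C3.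

One product is an epoxide, with a three-membered ring made up of C9, C3 and O10. In that ring C9 keeps its hydrogen and its acetoxy group, C3 keeps both methyl groups, and C9 is the one stereocentre as drawn. The other product is acetic acid, with the former H10 now bonded to O2. The roles of the two oxygens on C4 are thereby exchanged: the carbonyl oxygen of the peroxy acid is the hydroxyl oxygen of the acid, and the other way round. Nothing in the acetoxy group or the methyl groups carries a label. No species as drawn bears a formal charge. All of these changes are written as a single step.

How high is the barrier of this step? Energies are electronic, at B3LYP-D3(BJ)/def2-SVP; the barrier is counted from the complex of the two partners; each number in a solvent rests on single points at the gas-phase geometries and is set against the gas phase; 0.5 kcal/mol or less counts as about the same. For this step the calculation finds a barrier of 19.3 kcal/mol in the gas phase. In acetonitrile the conductor-like model lowers the barrier by 4.9 kcal/mol and SMD lowers it by 4.0 kcal/mol. In toluene the conductor-like model lowers the barrier by 2.6 kcal/mol and SMD lowers it by 2.0 kcal/mol. In the conductor-like model the barrier comes out 2.3 kcal/mol lower in acetonitrile than in toluene. The charges are IAO charges. The named atoms are, as drawn, C9 and C3 of the alkene and C4, O2, O8, O10 and H10 of the peroxy acid; at them C9-O10, C3-O10 and H10-O2 form, O10-H10 and O10-O8 break, C9-C3 and C4-O2 each drop to a single bond, and O8-C4 rises to a double bond. Signs aside, the named atoms bear 0.50 e more charge at the transition state than at the reactant end of the path. Of every 100 steps computed alike whose named atoms bear over 0.10 e more charge, signs aside, at the transition state, acetonitrile in the conductor-like model lowers the barrier in 64, leaves it about the same in 20 and raises it in 16: this step is one of the 64 with the lower barrier; in SMD acetonitrile lowers this step's barrier.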